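The groups on and next to the reacting atoms can be read straight off the drawing: `[CH3:7][OH:6].COC[C:8](c1ccc(F)cc1)=[O:4]>>[CH2:7]=[O:6].COC[C@H:8](c1ccc(F)cc1)[OH:4]`. The step drawn here, read from left to right, is an uncatalysed transfer of two hydrogens from an alcohol to a carbonyl group. The alcohol is methanol, `[CH3:7][OH:6]`. Its carbon, C7, carries three hydrogens, one of them named H7, and its oxygen, O6, carries H6. Beyond each other, these two atoms carry only hydrogens. The carbonyl partner is the ketone `COC[C:8](=[O:4])c1ccc(F)cc1`. Its carbonyl carbon, C8, bears no hydrogen and is double-bonded to O4. The two other groups on C8 are a benzene ring, with a fluorine on the ring carbon opposite the point of attachment, and a methylene that carries a methoxy group, so an ether oxygen stands two bonds from C8. No bond to the fluorine, the ether oxygen or the two other hydrogens on C7 changes. Four bonds to hydrogen are involved. H7 passes from carbon to carbon: H7-C7 breaks and H7-C8 forms. H6 passes from oxygen to oxygen: O6-H6 breaks and H6-O4 forms. C7-O6 rises to a double bond, and C8-O4 drops to a single bond. No bond joins C7 or O6 to C8 or O4 on either side of the arrow. Two molecules stand on the right: formaldehyde, `[CH2:7]=[O:6]`, with C7 holding its two remaining hydrogens, and the secondary alcohol `COC[C@@H:8]([OH:4])c1ccc(F)cc1`, in which C8 now bears the former H7 and the hydroxyl group of O4 and the former H6, and is drawn as one configuration of a new stereocentre. The geometries come from B3LYP-D3(BJ)/def2-SVP; the barriers, electronic energies in the gas phase, count from the separated molecules. +1.1 kcal/mol: by so much this step's barrier moves from M06-2X/def2-TZVP, 30.6 kcal/mol, to ωB97M-V/def2-TZVP, 31.7 kcal/mol. Eight of ten of the 92 steps of its class computed alike show a move between +0.9 kcal/mol and +1.6 kcal/mol, with a median of +1.3 kcal/mol: this step lies inside that span. For a next step of this class computed alike: add the class's median to the barrier at M06-2X/def2-TZVP and allow for 0.4 kcal/mol: in eight of ten or more of these steps the sum lay that near the barrier at ωB97M-V/def2-TZVP. For this step the sum is 31.9 kcal/mol and the barrier at ωB97M-V/def2-TZVP 31.7 kcal/mol: 0.2 kcal/mol apart, within the allowance; without the median added the miss is 1.1 kcal/mol; this step is one of the 92 steps counted.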